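`C=C/[CH:3]=[N+:4](/C)[CH2-:6].C[C:9]#[C:1]c1ccoc1`

Start with the drawing. One partner has a vinyl group on C3, a methyl on N4 and only hydrogens on C6, with the positive charge on N4 and the negative charge on C6. The other partner is an alkyne with a methyl on C9 and a furan ring on C1.

The whole step: `C=C/[CH:3]=[N+:4](/C)[CH2-:6].C[C:9]#[C:1]c1ccoc1>>C=C[C@@H:3]1[N:4](C)[CH2:6][C:1](c2ccoc2)=[C:9]1C`.

The step drawn here, read from left to right, is a 1,3-dipolar cycloaddition of an azomethine ylide to an alkyne.

Two bonds form, C3-C9 and C6-C1. C3-N4 drops to a single bond. C9-C1 is triple on the left and double on the right. The product holds a five-membered ring of C3, N4, C6, C1 and C9.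

The forecaster reasoned that the ylide lay high in energy and was very nucleophilic. It reasoned that the vinyl group would tame the C3 end slightly. The forecaster judged the alkyne an indifferent partner. The barrier should then sit above that of an ylide with an electron-poor alkyne and below that of a stabilized ylide with an ordinary alkyne. The forecaster reasoned that two new carbon-carbon sigma bonds would replace one alkyne pi bond and the weak pi system of the ylide. It expected the loss of the dipole's charge separation to release further energy.

Now for the height of the saddle point. Energies are given in electronic energy at ωB97M-V/def2-TZVP//B3LYP-D3(BJ)/def2-SVP in the gas phase and a barrier is counted from the separated molecules, unless something else is named. The bare count from the two molecules is a barrier that comes to 3.0 kcal/mol above the separated molecules, in electronic energy at ωB97M-V/def2-TZVP//B3LYP-D3(BJ)/def2-SVP in the gas phase. The blind forecast of 14.0 kcal/mol for the barrier in electronic energy above the separated molecules at ωB97M-V/def2-TZVP//B3LYP-D3(BJ)/def2-SVP in the gas phase was 11.0 kcal/mol too high.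

Next, the kinds of energy, one at a time. With zero-point energy the climb is a barrier that comes to 4.5 kcal/mol above the separated molecules, in electronic energy with zero-point energy at ωB97M-V/def2-TZVP//B3LYP-D3(BJ)/def2-SVP in the gas phase. The next kind along shows a barrier that comes to 3.9 kcal/mol above the separated molecules, in enthalpy at ωB97M-V/def2-TZVP//B3LYP-D3(BJ)/def2-SVP in the gas phase. Free energy brings a barrier that comes to 18.7 kcal/mol above the separated molecules, in free energy (harmonic, 1 atm) at ωB97M-V/def2-TZVP//B3LYP-D3(BJ)/def2-SVP in the gas phase.

The treatment of low modes after Grimme gives each vibration an entropy between that of a harmonic oscillator and that of a free rotor, closer to the rotor the softer the vibration, and it leaves zero-point energy and enthalpy harmonic.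

That treatment gives a barrier that comes to 18.8 kcal/mol above the separated molecules, in free energy (low modes after Grimme, 1 atm) at ωB97M-V/def2-TZVP//B3LYP-D3(BJ)/def2-SVP in the gas phase. The standard state comes next, with a barrier that comes to 16.8 kcal/mol above the separated molecules, in free energy (harmonic, 1 M) at ωB97M-V/def2-TZVP//B3LYP-D3(BJ)/def2-SVP in the gas phase and a barrier that comes to 16.9 kcal/mol above the separated molecules, in free energy (low modes after Grimme, 1 M) at ωB97M-V/def2-TZVP//B3LYP-D3(BJ)/def2-SVP in the gas phase.

Where does the count start? The other zero is the complex that the two partners form. From that minimum the calculation has a barrier that comes to 9.2 kcal/mol above the complex of the two partners, in electronic energy at ωB97M-V/def2-TZVP//B3LYP-D3(BJ)/def2-SVP in the gas phase. Zero-point energy gives a barrier that comes to 9.9 kcal/mol above the complex of the two partners, in electronic energy with zero-point energy at ωB97M-V/def2-TZVP//B3LYP-D3(BJ)/def2-SVP in the gas phase. The enthalpy entry is a barrier that comes to 8.7 kcal/mol above the complex of the two partners, in enthalpy at ωB97M-V/def2-TZVP//B3LYP-D3(BJ)/def2-SVP in the gas phase. The free-energy entries are a barrier that comes to 13.2 kcal/mol above the complex of the two partners, in free energy (harmonic, 1 M) at ωB97M-V/def2-TZVP//B3LYP-D3(BJ)/def2-SVP in the gas phase and a barrier that comes to 11.7 kcal/mol above the complex of the two partners, in free energy (low modes after Grimme, 1 M) at ωB97M-V/def2-TZVP//B3LYP-D3(BJ)/def2-SVP in the gas phase.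

As for the distance between the two zeros, counted from the complex of the two partners the barrier in electronic energy at B3LYP-D3(BJ)/def2-SVP in the gas phase is 7.7 kcal/mol higher than counted from the separated molecules. Keep basis-set superposition in mind: with a double-zeta basis, partners that sit close use each other's basis functions, so the complex and the saddle point both come out a few kcal/mol too low relative to the separated molecules.

Now the end of the step. The path leads to a -74.9 kcal/mol reaction energy between the minima at the two ends of the path, in electronic energy at ωB97M-V/def2-TZVP//B3LYP-D3(BJ)/def2-SVP in the gas phase. A second value is a -67.6 kcal/mol reaction energy between the minima at the two ends of the path, in electronic energy at B3LYP-D3(BJ)/def2-SVP in the gas phase. A third value is a -81.0 kcal/mol reaction energy between the separate, relaxed molecules of the two sides, in electronic energy at ωB97M-V/def2-TZVP//B3LYP-D3(BJ)/def2-SVP in the gas phase. The blind forecast of -62.0 kcal/mol for the reaction energy in electronic energy between the separate, relaxed molecules of the two sides at ωB97M-V/def2-TZVP//B3LYP-D3(BJ)/def2-SVP in the gas phase was 19.0 kcal/mol too high.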